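Follow the reaction `COC(=O)[N:2]=[N+:3]=[N-:6].CCC(=O)[C:4](C)=[CH2:9]>>CCC(=O)[C@@:4]1(C)[N:2](C(=O)OC)[N:3]=[N:6][CH2:9]1` along its path, and state the height of its barrier and the place of its transition state.

Two bonds have to be made, N2-C4 and N6-C9. No drawn bond has to break outright: C4-C9 drops to a single bond and N2-N3 drops to a single bond, while N3-N6 is drawn double on both sides. Now the structures behind these labels. In `COC(=O)[N:2]=[N+:3]=[N-:6]` the three nitrogens N2, N3 and N6 stand in a chain, N3 with a formal positive charge and N6 with a formal negative charge, and N2 carries the ester group. In `[CH2:9]=[C:4](C)C(=O)CC` the double bond joins C4 to C9: C9 is a methylene end, and C4 carries a methyl group and the ketone carbonyl. The new bonds link the two ends of the nitrogen chain to the two ends of that double bond. N2 goes to the substituted carbon C4, and N6 goes to the methylene end C9. The drawn result is `CCC(=O)[C@:4]1(C)[CH2:9][N:6]=[N:3][N:2]1C(=O)OC`, which holds a ring of five atoms: N2, N3, N6, C9 and C4. In it the formal charges are gone, C4 bears four different groups, and N2 keeps the ester group.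

The step drawn here, read from left to right, is a 1,3-dipolar cycloaddition of an azide to an alkene. Along the path the bonds change in one stage. For the energies that come, unless something else is named, barriers are counted from the complex of the two partners and given in electronic energy, in the gas phase, at B3LYP-D3(BJ)/def2-SVP. For the bonds, the bond orders are of Wiberg's kind, in the IAO basis.

Look at the atom pairs N2-C4 and N6-C9 on the climb: 25% into the stretch of the path in which the bonds change, the electronic energy at B3LYP-D3(BJ)/def2-SVP in the gas phase stands at 16.6 kcal/mol above the complex of the two partners; N2-C4 is 2.37 Å long (bond order 0.13), N6-C9 is 2.28 Å long (0.21).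

How high is the barrier? The calculation gives a barrier of 18.9 kcal/mol in electronic energy above the complex of the two partners at B3LYP-D3(BJ)/def2-SVP in the gas phase. Beside it stands a barrier of 24.3 kcal/mol in electronic energy above the complex of the two partners at ωB97M-V/def2-TZVP//B3LYP-D3(BJ)/def2-SVP in the gas phase.

Where does the transition state lie? 43% of the stretch of the path in which the bonds change lies before the transition state. Is it early or late? Early or late is judged here by the bond orders: on average the two forming bonds have come 35% of their way at the transition state (early under 40%, late over 60%), which makes it early; the place on the way, in per cent of the stretch, is a second measure. At the transition state the reacting atoms form a ring of five atoms, and the shape is s-cis: the non-reacting carbonyl group on C4 has its oxygen on the same side of its bond to C4 as the double bond C4-C9.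

Turn again to N2-C4 and N6-C9 on the descent: 98% into the stretch of the path in which the bonds change, the electronic energy at B3LYP-D3(BJ)/def2-SVP in the gas phase stands at 8.8 kcal/mol below the complex of the two partners; N2-C4 is 1.65 Å long (bond order 0.83), N6-C9 is 1.48 Å long (0.98). At 98% of that stretch the path is not yet at its end: the energy there lies 10.8 kcal/mol above the minimum at the product end of the path. The step has a -19.6 kcal/mol reaction energy in electronic energy between the minima at the two ends of the path at B3LYP-D3(BJ)/def2-SVP in the gas phase.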